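The bonds we have to make and break stand in this drawing: `CC[C:7](C)=[C:3]=O.Fc1cc(F)cc([CH:5]=[O:9])c1>>CC[C@@:7]1(C)[C:3](=O)[O:9][C@H:5]1c1cc(F)cc(F)c1`. C7-C5 forms and C3-O9 forms, while C7-C3 drops to a single bond and C5-O9 drops to a single bond. As drawn, from left to right, this step is a [2+2] cycloaddition of a ketene with a carbonyl compound to a beta-lactone. Let us read the partners off the board. C7 carries a methyl and an ethyl group, and C3 carries its own oxygen, which stays on as the carbonyl oxygen of the product. C5 carries a hydrogen and the ring with two fluorines. The drawn product holds a new ring of four atoms.

So there is one saddle point between these structures, and we want to talk about its barrier. How high is it? From which starting point do we measure it? How far does the number move when we change the method on the same geometries, and when we surround the molecules with a continuum?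

We need a convention on the board: unless something else is named, an energy here is an electronic energy at ωB97M-V/def2-TZVP on geometries from B3LYP-D3(BJ)/def2-SVP in the gas phase, and a barrier is counted from the separated molecules. With that agreed, our reference number is a barrier in electronic energy above the separated molecules at ωB97M-V/def2-TZVP//B3LYP-D3(BJ)/def2-SVP in the gas phase that comes to 24.7 kcal/mol.

Two partners also meet on their way in, and the minimum they form there is a starting point of its own. From this second starting point, the calculation arrives at a barrier in electronic energy above the complex of the two partners at ωB97M-V/def2-TZVP//B3LYP-D3(BJ)/def2-SVP in the gas phase that comes to 30.7 kcal/mol. How far apart do the two starting points lie on the geometry's own method? Counted from the complex of the two partners the barrier in electronic energy at B3LYP-D3(BJ)/def2-SVP in the gas phase is 8.0 kcal/mol higher than counted from the separated molecules. Keep basis-set superposition in mind: with a double-zeta basis, partners that sit close use each other's basis functions, so the complex and the saddle point both come out a few kcal/mol too low relative to the separated molecules.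

Now we hold the geometries still and change only the method. With the saddle point and the minima on both sides kept as optimised at B3LYP-D3(BJ)/def2-SVP, the barrier in electronic energy above the separated molecules in the gas phase comes to 20.0 kcal/mol at B3LYP-D3(BJ)/def2-SVP, 24.7 kcal/mol at M06-2X/6-311+G(d,p), 22.3 kcal/mol at M06-2X/6-31G(d) and 24.7 kcal/mol at ωB97M-V/def2-TZVP. How far does each of the two remaining methods move the number, against the one that built the geometries? In electronic energy in the gas phase, the change from B3LYP-D3(BJ)/def2-SVP to M06-2X/6-31G(d)//B3LYP-D3(BJ)/def2-SVP raises the barrier, counted from the separated molecules, by 2.4 kcal/mol. In electronic energy in the gas phase, the change from B3LYP-D3(BJ)/def2-SVP to M06-2X/6-311+G(d,p)//B3LYP-D3(BJ)/def2-SVP raises the barrier, counted from the separated molecules, by 4.7 kcal/mol.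

Last, we turn to the continuum models, one polar liquid and one nonpolar liquid, each in two forms. Going from the gas phase to a conductor-like polarizable continuum model of acetonitrile at B3LYP-D3(BJ)/def2-SVP, in electronic energy, moves the barrier, counted from the separated molecules, by 0.8 kcal/mol, which counts as about the same, and going from the gas phase to the SMD (solvation model based on density) continuum model of acetonitrile at B3LYP-D3(BJ)/def2-SVP, in electronic energy, raises the barrier, counted from the separated molecules, by 1.2 kcal/mol. Going from the gas phase to a conductor-like polarizable continuum model of toluene at B3LYP-D3(BJ)/def2-SVP, in electronic energy, moves the barrier, counted from the separated molecules, by 0.5 kcal/mol, which counts as about the same, and going from the gas phase to the SMD (solvation model based on density) continuum model of toluene at B3LYP-D3(BJ)/def2-SVP, in electronic energy, raises the barrier, counted from the separated molecules, by 1.6 kcal/mol.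

Where does the step lead, once the ring is closed? The path ends with a reaction energy in electronic energy between the minima at the two ends of the path at B3LYP-D3(BJ)/def2-SVP in the gas phase that comes to -23.6 kcal/mol. Beside it we write a reaction energy in electronic energy between the minima at the two ends of the path at ωB97M-V/def2-TZVP//B3LYP-D3(BJ)/def2-SVP in the gas phase that comes to -27.9 kcal/mol.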